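`c1ccc([CH:4]=[N+:7]=[N-:5])cc1.C[C:1]#[C:2]C(F)(F)F`

The diazo compound `[N-:5]=[N+:7]=[CH:4]c1ccccc1` carries a phenyl group on its carbon C4, and its terminal nitrogen is N5. Its partner is an internal alkyne with a methyl group on C1. In the first member, `c1ccc([CH:4]=[N+:7]=[N-:5])cc1.C[C:1]#[C:2]C(F)(F)F>>C[C:1]1=[C:2](C(F)(F)F)[C@H:4](c2ccccc2)[N:7]=[N:5]1`, the alkyne carbon C2 bears a trifluoromethyl group. In the second, `c1ccc([CH:4]=[N+:7]=[N-:5])cc1.CS[C:2]#[C:1]C>>CS[C:2]1=[C:1](C)[N:5]=[N:7][C@@H:4]1c1ccccc1`, the same carbon bears a methylthio group. The one change thus sits directly on an atom that gains a bond. C4-C2 and N5-C1 form and close a five-membered ring. C2-C1 is drawn triple in the alkyne and double in the ring, and C4-N7 drops to a single bond.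

The forecaster reasoned that a phenyl-bearing diazo carbon would be a nucleophilic end and would need an alkyne with a low empty orbital. A trifluoromethyl group should lower that orbital and leave the triple bond electron-poor. The forecaster thought that sulfur lone-pair donation would do the opposite and pair two electron-rich partners. The forecaster concluded that the trifluoromethyl member would have the lower barrier, and that a definite gap would separate the two.

What follows is electronic energy at ωB97M-V/def2-TZVP on geometries from B3LYP-D3(BJ)/def2-SVP in the gas phase, with each barrier counted from the separated molecules, wherever nothing else is named. The order of the two barriers: the blind forecast that the trifluoromethyl member would have the lower barrier holds: the barrier in electronic energy above the separated molecules at ωB97M-V/def2-TZVP//B3LYP-D3(BJ)/def2-SVP in the gas phase for the methylthio member, 15.7 kcal/mol, is higher than that for the trifluoromethyl member, 12.2 kcal/mol. As for the size of the gap, the blind forecast of 6.0 kcal/mol for the gap by which the trifluoromethyl member would lie below the other, both barriers taken in electronic energy above the separated molecules at ωB97M-V/def2-TZVP//B3LYP-D3(BJ)/def2-SVP in the gas phase, came out 2.5 kcal/mol too large. Across the one change, the barrier in electronic energy above the separated molecules at ωB97M-V/def2-TZVP//B3LYP-D3(BJ)/def2-SVP in the gas phase of the methylthio member lies 3.5 kcal/mol above that of the trifluoromethyl member.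

The group stands on C2. The bonds to ask about are C4-C2, which reaches that carbon, and then N5-C1 at the methyl-bearing carbon. Bond orders are Wiberg bond orders in the IAO basis, at B3LYP-D3(BJ)/def2-SVP. With these measures in hand, the two members are about the same in the mean share of their change in bond order that the two forming bonds have made, the share of its change in bond order that C4-C2 has made, the share of its change in bond order that N5-C1 has made and the synchronicity, all at the transition state. On the place of the saddle point along the path, the transition state is early in both members. At the far end of the step, the reaction energy in electronic energy between the separate, relaxed molecules of the two sides at ωB97M-V/def2-TZVP//B3LYP-D3(BJ)/def2-SVP in the gas phase for the methylthio member, -54.6 kcal/mol, is higher than that for the trifluoromethyl member, -56.0 kcal/mol. Turning to the method behind the geometries, the barrier in electronic energy above the separated molecules at B3LYP-D3(BJ)/def2-SVP in the gas phase for the trifluoromethyl member, 8.4 kcal/mol, is lower than that for the methylthio member, 12.1 kcal/mol.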